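The question is which carbon of the triple bond in `C#Cc1ccc(Cl)cc1` takes the sulfur of `CSO` when the two combine, and what separates the two possible transition states.

Both paths begin from the same two molecules, `Clc1ccc([C:4]#[CH:3])cc1` and `C[S:5][OH:7]`. Both break O7-H7 and hand H7 to one carbon of the triple bond, while S5 bonds to the other carbon and keeps O7 as its oxygen. C3 and C4 are the two carbons in question: C3 carries one hydrogen, and C4 carries the chlorophenyl ring. C3-C4 is drawn triple in the reactant and double in both products. Both products keep the methyl group on S5 and show a sulfur-oxygen double bond.

The paths part over which carbon receives which atom. On the sulfur at less substituted carbon path, `Clc1ccc([C:4]#[CH:3])cc1.C[S:5][OH:7]>>C[S@:5](/[CH:3]=[CH:4]/c1ccc(Cl)cc1)=[O:7]`, C3-S5 forms and C4-H7 forms in the same step, giving `C[S@@](=O)/C=C/c1ccc(Cl)cc1`, with the ring and the sulfur on different carbons. On the sulfur at more substituted carbon path, `Clc1ccc([C:4]#[CH:3])cc1.C[S:5][OH:7]>>C[S@@:5]([C:4](c1ccc(Cl)cc1)=[CH2:3])=[O:7]`, the partners are swapped: C4-S5 forms and C3-H7 forms, giving `[CH2:3]=[C:4](c1ccc(Cl)cc1)[S@:5](C)=[O:7]`, with the ring and the sulfur on one carbon and a methylene end at C3.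

Three things are open. How far have the new bonds come at each transition state? How high is each barrier? What sets the two saddle points apart?

Start with S5 meeting C3 and H7 meeting C4. The optimised structure has lengths of 1.49 Å for C4-H7 and 2.33 Å for C3-S5 and 1.14 Å for O7-H7 at the transition state of the sulfur at less substituted carbon path. By bond order is meant the Wiberg bond order in the IAO basis, at B3LYP-D3(BJ)/def2-SVP. On that measure, C3-S5 stands at 47% of its change in bond order at the transition state of the sulfur at less substituted carbon path, and C4-H7 stands at 34% of its change in bond order.

Now take S5 meeting C4 and H7 meeting C3. Here the optimised structure has lengths of 1.45 Å for C3-H7 and 2.40 Å for C4-S5 and 1.16 Å for O7-H7 at the transition state of the sulfur at more substituted carbon path. C4-S5 stands at 43% of its change in bond order, and C3-H7 stands at 38% of its change in bond order.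

With both saddle points described, the next question is how high each one lies. Energies are given in electronic energy at ωB97M-V/def2-TZVP//B3LYP-D3(BJ)/def2-SVP in the gas phase and a barrier is counted from the separated molecules, unless something else is named. Going from the sulfur at more substituted carbon path to the sulfur at less substituted carbon path raises the barrier in electronic energy above the separated molecules at ωB97M-V/def2-TZVP//B3LYP-D3(BJ)/def2-SVP in the gas phase by 2.2 kcal/mol, from 12.5 kcal/mol to 14.7 kcal/mol. On the fork itself, the sulfur at more substituted carbon path is favoured over the sulfur at less substituted carbon path, of the paths computed.

Where do the two saddle points stand along their paths? In the calculation, the transition state is early in both paths. How do the two bonds at the moving hydrogen compare on each path? At the transition state of the sulfur at less substituted carbon path, O7-H7 and C4-H7 are about equally far along, and O7-H7 and C3-H7 are about equally far along at the transition state of the sulfur at more substituted carbon path. One further comparison concerns the bond that the hydrogen leaves. The two paths are about the same in the O7-H7 distance and the share of its change in bond order that O7-H7 has made, all at the transition state.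

How do the two products compare in energy? The reaction energy in electronic energy between the separate, relaxed molecules of the two sides at ωB97M-V/def2-TZVP//B3LYP-D3(BJ)/def2-SVP in the gas phase on the sulfur at more substituted carbon path, -31.2 kcal/mol, and that on the sulfur at less substituted carbon path, -31.2 kcal/mol, are about the same.

The last question is how the two barriers look at the level used for the geometries. The barrier in electronic energy above the separated molecules at B3LYP-D3(BJ)/def2-SVP in the gas phase on the sulfur at less substituted carbon path, 9.2 kcal/mol, is higher than that on the sulfur at more substituted carbon path, 6.3 kcal/mol.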